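In `COC(OC)[CH2:1][C:9]Cl>>COC(OC)/[CH:1]=[CH:9]\Cl`, what happens to the barrier and to the transition state when the dimethoxymethyl group on C1 is exchanged for a phenoxy group?

Both reactions share one core. C1 carries two hydrogens and is joined to C9, and C9 otherwise carries only a chlorine. In each reaction H1 moves from C1 to C9: H1-C9 forms, H1-C1 breaks, and C1-C9 rises to a double bond. The phenoxy reaction is drawn as `c1ccc(O[CH2:1][C:9][Cl:7])cc1>>c1ccc(O/[CH:1]=[CH:9]\[Cl:7])cc1`.

The one difference is the group on C1. In `COC([CH2:1][C:9]Cl)OC` C1 is bound to a carbon bearing two methoxy groups; in `[Cl:7][C:9][CH2:1]Oc1ccccc1` C1 is bound to the oxygen of the phenoxy group. The change sits directly on an atom that loses a bond to hydrogen, and next to C9, the atom that gains one. That leaves these questions open. How high is the barrier in each member? What do H1-C1 and H1-C9 look like at each transition state? Where does each step end?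

Begin with the barrier. Energies are given in electronic energy at ωB97M-V/def2-TZVP//B3LYP-D3(BJ)/def2-SVP in the gas phase and a barrier is counted from the reactant at its lowest located minimum, unless something else is named. In the calculation, going from the dimethoxymethyl member to the phenoxy member lowers the barrier in electronic energy above the reactant at its lowest located minimum at ωB97M-V/def2-TZVP//B3LYP-D3(BJ)/def2-SVP in the gas phase by 4.7 kcal/mol, from 11.5 kcal/mol to 6.8 kcal/mol.

Now the transition states, taking the bonds one at a time. Bond orders are Wiberg bond orders in the IAO basis, at B3LYP-D3(BJ)/def2-SVP. The group stands on C1. The bond to ask about next is H1-C1, the one that breaks at that atom. How far has it come? In bond order, the share of its change in bond order that H1-C1 has made at the transition state of the phenoxy member, 38%, is smaller than that at the transition state of the dimethoxymethyl member, 47%. As a distance, H1-C1 at the transition state of the phenoxy member, 1.25 Å, is shorter than that bond at the transition state of the dimethoxymethyl member, 1.30 Å.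

Then comes H1-C9, the new bond at C9. How far has that one come? In bond order, the share of its change in bond order that H1-C9 has made at the transition state of the phenoxy member, 34%, is smaller than that at the transition state of the dimethoxymethyl member, 45%. As a distance, H1-C9 at the transition state of the dimethoxymethyl member, 1.33 Å, is shorter than that bond at the transition state of the phenoxy member, 1.44 Å.

How do the two bonds stand against each other inside each transition state? Compared directly, H1-C9 at the transition state of the dimethoxymethyl member, 1.33 Å, and H1-C1, 1.30 Å, are about the same, and the transition state of the dimethoxymethyl member is central. Inside the other transition state, H1-C1 at the transition state of the phenoxy member, 1.25 Å, is shorter than H1-C9, 1.44 Å. As for progress, H1-C1 and H1-C9 are about equally far along at the transition state of the phenoxy member, and the transition state of the phenoxy member is early.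

Now the end of each step. The calculation finds that the reaction energy in electronic energy between the reactant and the product, each at its lowest located minimum at ωB97M-V/def2-TZVP//B3LYP-D3(BJ)/def2-SVP in the gas phase for the dimethoxymethyl member, -57.4 kcal/mol, and that for the phenoxy member, -58.1 kcal/mol, are about the same.

Does the barrier go along with the H1-C9 distance at the transition state here?

In this pair the lower barrier in electronic energy above the reactant at its lowest located minimum at ωB97M-V/def2-TZVP//B3LYP-D3(BJ)/def2-SVP in the gas phase goes with the longer H1-C9 distance at the transition state.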